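Begin with me at the reactant end of the path, before any bond has started to change. Here is the step as drawn, with labels on the reacting atoms: `CC(=O)[C@@]1(C)C[C@:5]2(C)[N:2]=[CH:8][C@H:6]1[N:1]=[N:4]2>>CC(=O)[C@@]1(C)C[C:5](C)=[N:2][CH:8]=[CH:6]1.[N:1]#[N:4]`. The step drawn here, read from left to right, is a retro-Diels-Alder loss of dinitrogen from the bicyclic adduct of an azine and an alkene.

What are you looking at on the left? The reactant `CC(=O)[C@@]1(C)C[C@:5]2(C)[N:2]=[CH:8][C@H:6]1[N:1]=[N:4]2` is one molecule with two bridgehead carbons, C5 and C6, and three bridges of two atoms each running between them. One bridge is made of N4 and N1, joined by a double bond, with N4 on C5 and N1 on C6. The second is made of N2 and C8, also joined by a double bond, with N2 on C5 and C8 on C6. The third is a methylene group on C5 and a quaternary carbon on C6. Any two bridges, with the two bridgeheads, make a six-membered ring.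

What sits on the reacting atoms? C5 carries a methyl group, and its other neighbours are N2, N4 and the methylene carbon. C6 carries a hydrogen, and C8 carries a hydrogen as well. N1, N2 and N4 carry no substituent. Next to C6 stands the quaternary carbon, which bears a methyl group and an acetyl group. The acetyl group is attached to that carbon and to no reacting atom.

And on the right? You find two molecules: the six-membered ring `CC(=O)[C@]1(C)C=CN=C(C)C1`, with one nitrogen in it, and dinitrogen `N#N`.

What has to happen to get from one side to the other? Two bonds break, C5-N4 and N1-C6. The N4-N1 double bond ends as the triple bond of dinitrogen. In the ring that stays, C5-N2 rises to a double bond, C8-N2 drops to a single bond, and C6-C8 rises to a double bond. Read the new ring around from C5: N2, C8, C6, the quaternary carbon, the methylene carbon, and back to C5. The two double bonds, C5-N2 and C6-C8, are linked through C8-N2. C5 and C6 are stereocentres in the reactant, and neither is one in the product. The quaternary carbon keeps its methyl and acetyl groups and remains a stereocentre.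

Energies are electronic, at B3LYP-D3(BJ)/def2-SVP in the gas phase, counted from the minimum at the reactant end of the path; how far a bond has come means the share made of its change in Wiberg bond order between the path's two ends. 7.1 kcal/mol is the barrier, -37.0 kcal/mol the reaction energy. The saddle point has C5-N4 at 1.80 Å (bond order 0.57) and N1-C6 at 1.84 Å (bond order 0.57). The 376 steps of its class, computed alike, have a median of 39% for how far the two breaking bonds have come at the saddle point, and eight of ten lie between 36% and 42%; here it is 38% on the mean: this step lies inside that span. These steps split at their median reaction energy, -35.3 kcal/mol: the more downhill half has its saddle points at a median of 38%, the other half at 39%: within a point of each other: in this class the two halves do not part; this step is of the more downhill half. Beside two other classes computed alike, from the most downhill on, each with its median reaction energy and the median of how far the bonds have come at its saddle points: this step's class, 376 steps: -35.3 kcal/mol, 39%; a Claisen-type [3,3]-sigmatropic rearrangement of an allyl vinyl or allyl aryl ether, sulfide or amine, 2,211 steps: -16.3 kcal/mol, 44%; a 1,3-dipolar cycloaddition of nitrous oxide to an alkene, 79 steps: +0.9 kcal/mol, 42%. On a next step of this step's class allow for 3 points to either side of the class's median: eight of ten or more of its steps lie within that. At the more reliable ωB97M-V/def2-TZVP the median reaction energy for the 1,3-dipolar cycloaddition of nitrous oxide to an alkene would be about -5 kcal/mol in place of +0.9 kcal/mol, so over half of the steps counted for it are downhill, not uphill.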